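The bonds to be made and broken are read from the labelled reaction `CC(=O)O[C:7]1=[CH:5][C@H:4]([SiH3:1])[CH:6]=[CH:8]1>>CC(=O)O[C:7]1=[CH:8][C@@H:6]([SiH3:1])[CH:4]=[CH:5]1`: Si1-C6 is the bond to make, and Si1-C4 is the bond to break. As drawn, from left to right, this step is a [1,5]-sigmatropic shift of a silyl group around a cyclopentadiene ring.

The reactant is a five-membered carbocycle, and walking round it from the silicon-bearing carbon gives C4, C5, C7, C8, C6 and back to C4. As drawn, one double bond joins C5 and C7, and the other joins C6 and C8. C4 is the one ring carbon that carries no double bond. It bears the silyl group and a single hydrogen, and its two ring neighbours are C5 and C6. C6, the carbon that receives the silicon, bears one hydrogen in the reactant and is directly bonded to C4. C5 and C8 bear one hydrogen each. C7 bears the acetoxy group, attached through its ester oxygen, and this group is the only substituent on the ring besides the silyl group. C7 is bonded to neither C4 nor C6: C5 stands between C7 and C4, and C8 stands between C7 and C6.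

In the product, Si1 sits on C6, which keeps its hydrogen and is now the ring carbon with no double bond. The silicon keeps its three hydrogens as it moves, and the acetoxy group stays on C7. Si1-C6 forms and Si1-C4 breaks in the same step. Four ring bonds change with them. C4-C5 rises to a double bond, and C8-C7 rises to a double bond. C6-C8 drops to a single bond, and C7-C5 drops to a single bond. C7 thus remains a doubly bonded ring carbon, with C8 as its partner in place of C5. In both structures one ring atom separates the silyl-bearing carbon from the acetoxy-bearing carbon, so the connectivity is the same on each side once the labels are set aside. The two drawn molecules differ in the handedness mark at the silyl-bearing carbon, which makes the product, as drawn, the mirror image of the reactant.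

Counted from the minimum at the reactant end of the path, the energies are electronic, at B3LYP-D3(BJ)/def2-SVP in the gas phase; how far a bond has come is measured by the share made of its change in Wiberg bond order from end to end of the path. 14.7 kcal/mol up to the saddle point, -1.2 kcal/mol from end to end of the path. At the saddle point Si1-C6 measures 2.16 Å (bond order 0.43) and Si1-C4 measures 2.17 Å (bond order 0.42). At the saddle point the two forming and breaking bonds have come 50% of their way on the mean; its class, 152 steps computed alike, has a median of 51%, with eight of ten from 49% to 54%: this step lies at the lower edge of that span, within a point of its end. Cut in two at their median reaction energy, +1.4 kcal/mol, these steps part so: the half with the lower reaction energies has its saddle points at a median of 50%, the other half at 52%: in this class the bonds have come less far at the saddle points of the steps with the lower reaction energies; this step is of the half with the lower reaction energies. Three classes, computed alike and ordered by their median reaction energies, each with that median and, behind it, the median of how far the bonds have come at its saddle points: 149 steps of the kind a 1,3-dipolar cycloaddition of a nitrile imine to an alkyne: -107.9 kcal/mol, 15%; 68 steps of the kind a [2+2] cycloaddition of two ketenes to a cyclobutane-1,3-dione: -27.8 kcal/mol, 39%; this step's own class, 152 steps: +1.4 kcal/mol, 51%. In this step's class the bonds have come within 3 points of the class's median in eight of ten or more of the steps: so much to allow for on a next step of the class; less far the lower that next step's reaction energy.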